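What can be read off the drawing before any number is asked for? The first partner is `C#[CH:2]`, and its reacting carbon C2 carries the hydrogen H2 and is triply bonded to the other carbon of the alkyne. The second partner is `C[N:9](O)[C:1](=O)O`. Its nitrogen N9 carries a methyl group, a hydroxyl group and the carbon C1. C1 in turn bears a doubly bonded oxygen and a hydroxyl group of its own. The products are `C#[C:2][N:9](C)O` and `O=[CH:1]O`. Four bonds are involved: C1-H2 forms, N9-C2 forms, C2-H2 breaks and N9-C1 breaks. The four reacting atoms make a ring of four at the transition state.

What would one say from the structures alone? The forecaster reasoned that the hydroxyl group on nitrogen should make the nitrogen more nucleophilic than a plain amide nitrogen, so that the nitrogen would bond to the alkyne carbon at the outset. It expected the hydrogen to shift afterwards, and it expected the bond from nitrogen to the carbonyl carbon to be the last to go. The forecaster concluded that such an ordering would give two stages through a single transition state. The forecaster argued that the bonds lost should be stronger than those gained, so that the transition state would be late. It also expected a very high barrier, since the forecaster judged the polarities to be poorly matched in a small ring.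

Before any of this can be tested, two conventions have to be known. For the energies, barriers are counted from the complex of the two partners; unless something else is named they are given in electronic energy, in the gas phase, at B3LYP-D3(BJ)/def2-SVP. For the bonding, bond orders are Wiberg bond orders in the IAO basis and charges are IAO charges.

Where do the four atoms stand near the start of the stretch? The place to look is the contact between nitrogen and the alkyne carbon, set against the hydrogen on that carbon: at 25% of the stretch of the path in which the bonds change the electronic energy at B3LYP-D3(BJ)/def2-SVP in the gas phase is 51.7 kcal/mol above the complex of the two partners, with C1-H2 at 2.26 Å (bond order 0.00), N9-C2 at 1.65 Å (0.66), C2-H2 at 1.09 Å (0.91), N9-C1 at 1.51 Å (0.85).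

Which of the two bonds at nitrogen moves when? Concerning the sequence, the blind forecast that N9-C2 would change before N9-C1 along the path holds: along the path N9-C1 lags behind N9-C2. What of the hydrogen, then? The calculation finds that along the path N9-C2 changes before C2-H2, and along the path C2-H2 and C1-H2 change together.

Where on this stretch is the top of the path? In the calculation, the transition state lies at 68% of the stretch of the path in which the bonds change. On its character, the blind forecast that the transition state would be late does not hold: judged by how far the bond changes have come, the transition state is central.

How high is that top? The saddle point stands for an 81.2 kcal/mol barrier in electronic energy above the complex of the two partners at B3LYP-D3(BJ)/def2-SVP in the gas phase. A second treatment on the same geometry yields a 91.5 kcal/mol barrier in electronic energy above the complex of the two partners at ωB97M-V/def2-TZVP//B3LYP-D3(BJ)/def2-SVP in the gas phase. As to the height, the blind forecast of 60.0 kcal/mol for the barrier in electronic energy above the complex of the two partners at B3LYP-D3(BJ)/def2-SVP in the gas phase came out 21.2 kcal/mol too low.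

What does the ring look like just beyond the top? The hydrogen between its two carbons is the thing to watch now, along with the bond from nitrogen to C1: at 74% of the stretch of the path in which the bonds change the electronic energy at B3LYP-D3(BJ)/def2-SVP in the gas phase is 73.6 kcal/mol above the complex of the two partners, with C1-H2 at 1.25 Å (bond order 0.64), N9-C2 at 1.43 Å (0.98), C2-H2 at 1.54 Å (0.21), N9-C1 at 1.91 Å (0.33).

One question is left, on the form of the whole path. The blind forecast that the path would run in two stages holds: the path runs in two stages through a single transition state, with no minimum between them.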